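`COC(=O)[C:7](C#N)=[N+:9]=[N-:4].COC[C:3]#[CH:8]`

Five atoms carry the change: C7, N9 and N4 of `COC(=O)[C:7](C#N)=[N+:9]=[N-:4]`, and C3 and C8 of `COC[C:3]#[CH:8]`. At the saddle point these reacting atoms form a ring of five, with the ester carbonyl group turned s-trans to the reacting C7-N9 double bond.

What do the drawn structures ask for? C7 bears the ester group and the cyano group, and N4 is the outer nitrogen of the diazo unit. C3 bears the methoxymethyl group, and C8 is the end of the alkyne that carries hydrogen. Two bonds form: C7-C3 forms, and N4-C8 forms. The triple bond C3-C8 drops to a double bond, and C7-N9 drops to a single bond. The result is `COC[C:3]1=[CH:8][N:4]=[N:9][C@:7]1(C#N)C(=O)OC`.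

Where were the structures found? The saddle point and the minima on both sides were optimised at B3LYP-D3(BJ)/def2-SVP in the gas phase; each other level is a single point on those geometries. As for the convention, unless something else is named, an energy here is an electronic energy at B3LYP-D3(BJ)/def2-SVP in the gas phase, and a barrier is counted from the separated molecules.

How does the barrier of this step differ at the other levels? One functional name after another, the answers come in turn. To begin with the dispersion term, at B3LYP-D3(BJ)/def2-SVP, in electronic energy, the D3(BJ) dispersion term lowers the barrier, counted from the separated molecules, by 8.2 kcal/mol.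

What does the Pople-type basis without that term do? For this step, in electronic energy in the gas phase, the change from B3LYP-D3(BJ)/def2-SVP to B3LYP/6-31G(d)//B3LYP-D3(BJ)/def2-SVP raises the barrier, counted from the separated molecules, by 6.1 kcal/mol.

And the second level that carries a dispersion term? Here in electronic energy in the gas phase, the change from B3LYP-D3(BJ)/def2-SVP to PBE0-D3(BJ)/def2-SVP//B3LYP-D3(BJ)/def2-SVP moves the barrier, counted from the separated molecules, by 0.3 kcal/mol, which counts as about the same.

What of the triple-zeta level? On the same geometries, in electronic energy in the gas phase, the change from B3LYP-D3(BJ)/def2-SVP to M06-2X/def2-TZVP//B3LYP-D3(BJ)/def2-SVP raises the barrier, counted from the separated molecules, by 8.2 kcal/mol.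

One level remains. For it, in electronic energy in the gas phase, the change from B3LYP-D3(BJ)/def2-SVP to ωB97X-D/6-311+G(d,p)//B3LYP-D3(BJ)/def2-SVP raises the barrier, counted from the separated molecules, by 6.4 kcal/mol.

How high, then, is the barrier at each level? Computed for this cycloaddition, on the geometries optimised at B3LYP-D3(BJ)/def2-SVP, the saddle point's and those of the minima on both sides, the barrier in electronic energy above the separated molecules in the gas phase comes to 14.5 kcal/mol at B3LYP-D3(BJ)/def2-SVP, 20.6 kcal/mol at B3LYP/6-31G(d), 22.7 kcal/mol at B3LYP/def2-SVP, 22.7 kcal/mol at M06-2X/def2-TZVP, 14.2 kcal/mol at PBE0-D3(BJ)/def2-SVP and 20.9 kcal/mol at ωB97X-D/6-311+G(d,p).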